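Which bonds change in the step `C[O:3][CH:6](C)[C:1](N)(O)[CH2:7]N>>C[O:3][C:1](N)(O)[CH:6](C)[CH2:7]N`, and what stands at its reacting atoms? This step is classed by the bonds that change in it: a carbon-carbon bond forms, a carbon-oxygen bond forms, a carbon-carbon bond breaks and a carbon-oxygen bond breaks; the other members are steps that start from one molecule, taken from two public data sets and computed anew, that share this pattern. Of a structure only the changing bonds, and which of them have an atom in common, decide on membership; 10 non-hydrogen atoms is the largest member's size. The reactant is an open chain with no ring, and four atoms in it react. C6 is a methine carbon: it bears a methoxy group through O3, a methyl group and one hydrogen, and it is bonded directly to C1. C1 carries no hydrogen: it bears an amino group and a hydroxyl group, and its two carbon neighbours are C6 and C7. C7 is a methylene carbon with a second amino group on it. O3 links C6 to the methyl carbon of the methoxy group. Two bonds break: C6-O3 breaks, and C1-C7 breaks. Two bonds form: C1-O3 forms, and C6-C7 forms. At the saddle point C1, O3, C6 and C7 form a ring of four atoms. The product is an open chain again, an isomer of the reactant: C1 now bears the methoxy group along with its amino and hydroxyl groups, and C6 now bears the aminomethyl group through C7, next to its methyl group and its hydrogen. On geometries from B3LYP-D3(BJ)/def2-SVP throughout: electronic energies in the gas phase, with barriers from the minimum at the reactant end of the path. From M06-2X/def2-TZVP to ωB97M-V/def2-TZVP this step's barrier goes from 87.2 kcal/mol to 86.3 kcal/mol: by -0.9 kcal/mol. Of its class 95 steps are computed alike: for them that move has a median of -1.0 kcal/mol, and eight of ten lie between -2.8 kcal/mol and -0.1 kcal/mol: this step lies inside that span. A median move of -1.0 kcal/mol is less than the scatter around it: the allowance counts for more than the median; what carries over to a next step computed alike is the barrier at M06-2X/def2-TZVP plus the class's median, with an allowance of 1.8 kcal/mol, as an estimate of the barrier at ωB97M-V/def2-TZVP: it held in eight of ten or more of these steps. If nothing is added, this step's barrier at M06-2X/def2-TZVP is 0.9 kcal/mol off the one at ωB97M-V/def2-TZVP; with the median added the sum reads 86.2 kcal/mol and misses by 0.1 kcal/mol: within the allowance. The 95 steps counted include this step.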